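`C/[C:5](=[CH:3]/[C:7](C(F)(F)F)=[O:9])[O:6][C:1](=O)CC#N>>C[C:5](/[CH:3]=[C:7](/C(F)(F)F)[O:9][C:1](=O)CC#N)=[O:6]`

`C/[C:5](=[CH:3]/[C:7](C(F)(F)F)=[O:9])[O:6][C:1](=O)c1ccccc1F>>C[C:5](/[CH:3]=[C:7](/C(F)(F)F)[O:9][C:1](=O)c1ccccc1F)=[O:6]`

Read from left to right, both reactions drawn here are of one class: each is a 1,5-shift of an acyl group between the two oxygens of an enol ester of a 1,3-dicarbonyl compound.

Same in both: the backbone. C5 carries a methyl group and is double-bonded to C3, C3 carries one hydrogen and is joined to C7, and C7 carries a trifluoromethyl group and the carbonyl oxygen O9. C5 also holds O6, the ester oxygen tied to C1, and C1 has its own carbonyl oxygen, which stays as drawn on both sides.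

Bond changes, the same for both: O9-C1 forms and O6-C1 breaks. In the same step, C5-O6 rises to a double bond, O9-C7 drops to a single bond, C7-C3 rises to a double bond and C3-C5 drops to a single bond.

The one thing changed is the group on C1, the atom that gains the bond to O9 and loses the bond to O6. So the change sits directly on a reacting atom. In the cyanomethyl member, that group is a methylene carbon carrying a cyano group. In the 2-fluorophenyl member, it is a benzene ring joined to C1 through one ring carbon, with fluorine on the neighbouring ring carbon.

Products: C5 is now a methyl ketone carbon with O6 as its carbonyl oxygen. O9 is now the ester oxygen on C7, which keeps its trifluoromethyl group, and C1 keeps its own group in each member.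

One set of geometries, from B3LYP-D3(BJ)/def2-SVP, serves both kinds of energy, and the harmonic frequencies come from there too; the level B3LYP-D3(BJ)/def2-SVP and the gas phase apply to every barrier here; two barriers that lie 1.0 kcal/mol or less apart count as too close to call; both members' barriers are counted from the reactant at its lowest located minimum; zero-point-corrected means that the zero-point energy of the harmonic vibrations is added to the electronic energy.

In electronic energy the calculation gives 12.3 kcal/mol for the cyanomethyl member and 13.8 kcal/mol for the 2-fluorophenyl member; the cyanomethyl member's is the lower by 1.5 kcal/mol.

The cyanomethyl member comes to a barrier of 11.6 kcal/mol in the zero-point-corrected energy, the 2-fluorophenyl member to one of 13.0 kcal/mol, a gap of 1.4 kcal/mol with the cyanomethyl member as the lower.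

The cyanomethyl member's barrier moves by -0.7 kcal/mol from electronic energy to the zero-point-corrected energy, the 2-fluorophenyl member's by -0.8 kcal/mol; the 2-fluorophenyl member's barrier less the cyanomethyl member's makes a gap of +1.5 kcal/mol before the change and of +1.4 kcal/mol after, a move of 0.1 kcal/mol.

With 311 pairs of 235 reactions of this class counted, 0.6 kcal/mol is the median size of a barrier's move and 0.2 kcal/mol that of a gap's; eight of ten gaps move by 0.3 kcal/mol or less; where the gap is called in electronic energy, in 175 pairs, the order holds in the zero-point-corrected energy in 168, turns in none and is too close to call in 7; this pair is one of those counted.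

Where a further pair of the class comes in, take the gap in electronic energy as the estimate of the gap in the zero-point-corrected energy, usually to within 0.3 kcal/mol; a barrier by itself moves by 0.6 kcal/mol in the median, at least twice as far as a gap (0.2 kcal/mol); these numbers are on the change of the kind of energy alone, not on how true the harmonic treatment is.

Here the gap moves by 0.1 kcal/mol, which is within the allowance of 0.3 kcal/mol; the order of the two holds, with the cyanomethyl member the lower in electronic energy as in the zero-point-corrected energy.

How often such an estimate holds was counted on some computed cases of the class; for further cases it may hold less often.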